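Two bonds have to break in `FC(F)(F)[C:5]1=[C:2](C(F)(F)F)[C@:9]2(c3ccc(Br)cc3)O[C@H:6]1[CH:8]=[CH:7]2>>FC(F)(F)[c:5]1[c:2](C(F)(F)F)[c:9](-c2ccc(Br)cc2)o[cH:6]1.[CH:7]#[CH:8]`, namely C9-C7 and C6-C8, and the drawing marks no new bond. The step drawn here, read from left to right, is a retro-Diels-Alder loss of an alkyne from a 7-oxanorbornadiene to a furan. Reading the two sides against each other shows what else has to change. C8-C7 leaves as the triple bond of the alkyne. The oxygen bridge between C9 and C6 stays in place and becomes the ring oxygen of the furan. In that furan ring, C2-C5 drops to a single bond, and C9-C2 and C5-C6 each rises to a double bond.

What has to be known next? How high is the saddle point on the way to these products, and what does that height mean, given that one saddle point can be quoted in several kinds of energy, at several levels and in several media? A height needs its terms stated: the level is ωB97M-V/def2-TZVP//B3LYP-D3(BJ)/def2-SVP in the gas phase and the energies are given in electronic energy, unless something else is named; a barrier is counted from the reactant at its lowest located minimum. In those terms the calculation finds a barrier in electronic energy above the reactant at its lowest located minimum at ωB97M-V/def2-TZVP//B3LYP-D3(BJ)/def2-SVP in the gas phase that comes to 39.7 kcal/mol.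

Bare electronic energy leaves vibration out. What does zero-point energy do to the figure? Counted in, it brings a barrier in electronic energy with zero-point energy above the reactant at its lowest located minimum at ωB97M-V/def2-TZVP//B3LYP-D3(BJ)/def2-SVP in the gas phase that comes to 36.8 kcal/mol. And what of the thermal terms that turn this into an enthalpy? The step faces a barrier in enthalpy above the reactant at its lowest located minimum at ωB97M-V/def2-TZVP//B3LYP-D3(BJ)/def2-SVP in the gas phase that comes to 37.3 kcal/mol. The free energy of activation is the free-energy difference between the saddle point and the reactant minimum, the quantity that enters a rate constant in transition state theory. The pressure standard state yields a barrier in free energy (harmonic, 1 atm) above the reactant at its lowest located minimum at ωB97M-V/def2-TZVP//B3LYP-D3(BJ)/def2-SVP in the gas phase that comes to 37.1 kcal/mol. The concentration standard state yields a barrier in free energy (harmonic, 1 M) above the reactant at its lowest located minimum at ωB97M-V/def2-TZVP//B3LYP-D3(BJ)/def2-SVP in the gas phase that comes to 37.1 kcal/mol. What happens when the low modes are handled differently? At the pressure standard state the step faces a barrier in free energy (low modes after Grimme, 1 atm) above the reactant at its lowest located minimum at ωB97M-V/def2-TZVP//B3LYP-D3(BJ)/def2-SVP in the gas phase that comes to 36.6 kcal/mol. At the concentration standard state it faces a barrier in free energy (low modes after Grimme, 1 M) above the reactant at its lowest located minimum at ωB97M-V/def2-TZVP//B3LYP-D3(BJ)/def2-SVP in the gas phase that comes to 36.6 kcal/mol.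

The kind of energy is one choice and the method is another. Does the height depend on the method? Keep the geometries and change only the electronic treatment: on the geometries optimised at B3LYP-D3(BJ)/def2-SVP, the saddle point's and those of the minima on both sides, the barrier in electronic energy above the reactant at its lowest located minimum in the gas phase comes to 33.9 kcal/mol at B3LYP-D3(BJ)/def2-SVP, 35.1 kcal/mol at B3LYP-D3(BJ)/6-31G(d), 35.2 kcal/mol at M06-2X/def2-TZVP, 39.2 kcal/mol at PBE0-D3(BJ)/def2-SVP and 39.7 kcal/mol at ωB97M-V/def2-TZVP. Each of the remaining shifts needs its reference, which is the level of the geometries. Set against it, in electronic energy in the gas phase, the change from B3LYP-D3(BJ)/def2-SVP to B3LYP-D3(BJ)/6-31G(d)//B3LYP-D3(BJ)/def2-SVP raises the barrier, counted from the reactant at its lowest located minimum, by 1.2 kcal/mol. Likewise, in electronic energy in the gas phase, the change from B3LYP-D3(BJ)/def2-SVP to M06-2X/def2-TZVP//B3LYP-D3(BJ)/def2-SVP raises the barrier, counted from the reactant at its lowest located minimum, by 1.3 kcal/mol. And in electronic energy in the gas phase, the change from B3LYP-D3(BJ)/def2-SVP to PBE0-D3(BJ)/def2-SVP//B3LYP-D3(BJ)/def2-SVP raises the barrier, counted from the reactant at its lowest located minimum, by 5.3 kcal/mol.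

The medium comes last, and the question is how far a continuum moves the saddle point. Going from the gas phase to a conductor-like polarizable continuum model of toluene at B3LYP-D3(BJ)/def2-SVP, in electronic energy, moves the barrier, counted from the reactant at its lowest located minimum, by 0.1 kcal/mol, which counts as about the same. Next, going from the gas phase to the SMD (solvation model based on density) continuum model of toluene at B3LYP-D3(BJ)/def2-SVP, in electronic energy, raises the barrier, counted from the reactant at its lowest located minimum, by 1.2 kcal/mol. Then, going from the gas phase to a conductor-like polarizable continuum model of acetonitrile at B3LYP-D3(BJ)/def2-SVP, in electronic energy, moves the barrier, counted from the reactant at its lowest located minimum, by 0.2 kcal/mol, which counts as about the same. And going from the gas phase to the SMD (solvation model based on density) continuum model of acetonitrile at B3LYP-D3(BJ)/def2-SVP, in electronic energy, raises the barrier, counted from the reactant at its lowest located minimum, by 1.2 kcal/mol.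

Where does the step lead? The path has a 6.2 kcal/mol reaction energy in electronic energy between the minima at the two ends of the path at B3LYP-D3(BJ)/def2-SVP in the gas phase. The step shows a 10.2 kcal/mol reaction energy in electronic energy between the minima at the two ends of the path at ωB97M-V/def2-TZVP//B3LYP-D3(BJ)/def2-SVP in the gas phase.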